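Here is your step, `CC(=O)O/[CH:4]=[CH:6]/[CH:7]=[CH2:9].C[C:3](C)=[CH:1][N+](=O)[O-]>>CC(=O)O[C@H:4]1[CH:6]=[CH:7][CH2:9][C@H:1]([N+](=O)[O-])[C:3]1(C)C`, and you begin with the bonds: two bonds form, C9-C1 and C4-C3. Meanwhile C1-C3, C9-C7 and C6-C4 each drop to a single bond, and C7-C6 rises to a double bond. The step drawn here, read from left to right, is a Diels-Alder reaction. Partner A is `[CH2:9]=[CH:7]/[CH:6]=[CH:4]/OC(C)=O`, which bears C4, C6, C7 and C9, and partner B is `C[C:3](C)=[CH:1][N+](=O)[O-]`, which bears C1 and C3.

What sits on the reacting atoms? Read it off the drawing: C4 carries the acetoxy group, C9 is a methylene end, C1 carries the nitro group, and C3 carries two methyl groups. The new ring in the product has six members. Now you have three open questions. Does one new bond run ahead of the other? Which partner gives electrons? How high is the climb?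

Go to the transition state, which here is the exo one. The saddle point shows lengths of 2.24 Å for C9-C1 and 2.27 Å for C4-C3 at the transition state. Compare a C9-C1 distance of 1.53 Å at the product end of the path and a C4-C3 distance of 1.55 Å. How far has each new bond come? A note on terms: bond orders are Wiberg bond orders in the IAO basis and charges are IAO charges, at B3LYP-D3(BJ)/def2-SVP. The calculation has a C9-C1 bond order of 0.35 at the transition state and a C4-C3 bond order of 0.33. The two forming bonds have made 35% of their change in bond order on average, and the transition state is early. And the timing of the two bonds? Along the path C9-C1 and C4-C3 change together, and the path runs in one stage.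

Which way does charge move? Partner A has given up 0.08 e of charge at the transition state, and partner B has taken up 0.08 e of charge at the transition state.

Now for the energies. Unless something else is named, an energy here is an electronic energy at ωB97M-V/def2-TZVP on geometries from B3LYP-D3(BJ)/def2-SVP in the gas phase and a barrier is counted from the separated molecules. How high is the climb, then? The calculation arrives at a barrier that comes to 20.5 kcal/mol in electronic energy above the separated molecules at ωB97M-V/def2-TZVP//B3LYP-D3(BJ)/def2-SVP in the gas phase. What does it cost to bend each partner into shape? Here, the electronic distortion energy of partner B at B3LYP-D3(BJ)/def2-SVP in the gas phase, 16.0 kcal/mol, is smaller than that of partner A, 19.5 kcal/mol. Set beside that cost, the partners meet with an electronic interaction energy of -21.5 kcal/mol between the two distorted partners at the transition state at B3LYP-D3(BJ)/def2-SVP in the gas phase. And where does the step end? You finish with a reaction energy of -47.9 kcal/mol in electronic energy between the separate, relaxed molecules of the two sides at ωB97M-V/def2-TZVP//B3LYP-D3(BJ)/def2-SVP in the gas phase.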